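I start with the frontier orbitals. Partner A is `C/[CH:1]=[O+:8]/[O-:5]`, which bears C1, O5 and O8, and partner B is `[CH2:6]=[C:2](Cl)C=O`, which bears C2 and C6. Partner A has the HOMO of partner A at -6.3 eV at B3LYP-D3(BJ)/def2-SVP and the LUMO of partner A at -2.1 eV at B3LYP-D3(BJ)/def2-SVP. Partner B has the HOMO of partner B at -7.6 eV at B3LYP-D3(BJ)/def2-SVP and the LUMO of partner B at -2.4 eV at B3LYP-D3(BJ)/def2-SVP. I pair each occupied orbital with the other molecule's empty one. The gap from the HOMO of partner A to the LUMO of partner B at B3LYP-D3(BJ)/def2-SVP, 3.9 eV, is smaller than the gap from the HOMO of partner B to the LUMO of partner A at B3LYP-D3(BJ)/def2-SVP, 5.6 eV. I note that and ask later whether charge really crosses between the partners.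

Now the drawing, atom by atom: `C/[CH:1]=[O+:8]/[O-:5].O=C[C:2](Cl)=[CH2:6]>>C[C@@H:1]1[O:8][O:5][C@@:2](Cl)(C=O)[CH2:6]1`. The step drawn here, read from left to right, is a 1,3-dipolar cycloaddition of a carbonyl oxide to an alkene.

I read partner A. C1 carries a methyl group and a hydrogen and is doubly bonded to O8. O8 bears the formal positive charge. O5 hangs on O8 and bears the formal negative charge. Then partner B. C6 is a methylene end, doubly bonded to C2. C2 carries the chlorine and the formyl group.

Two bonds must form: C1-C6 and O5-C2. No bond breaks outright. C1-O8 drops to a single bond, and C6-C2 drops to a single bond. The product holds a five-membered ring with two neighbouring oxygens.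

So the questions are clear. Is there an intermediate on the way? Which bond moves first? How long are the new bonds at the saddle point? And how high is that point?

I take the path. Along the path the bonds change in one stage. Along the path C1-C6 changes before O5-C2. The saddle point shows 2.31 Å for C1-C6 and 2.44 Å for O5-C2 at the transition state. I set the end of the path beside it, with C1-C6 measuring 1.53 Å at the product end of the path and O5-C2 measuring 1.39 Å. What moves in the reaction mode? The saddle point has a single imaginary frequency of 232i cm-1. Of the stretching of the two forming bonds in the imaginary mode, C1-C6 makes up 77%.

Distances alone leave me wanting a second gauge. The charges are IAO charges and the bond orders are of Wiberg's kind, in the IAO basis, at B3LYP-D3(BJ)/def2-SVP. The forming bonds show a bond order of 0.26 for C1-C6 at the transition state and a bond order of 0.15 for O5-C2. The bonds drawn double in the reactants show a bond order of 1.38 for C1-O8 and a bond order of 1.61 for C6-C2. C1-C6 stands at 24% of its change in bond order, and O5-C2 stands at 13% of its change in bond order. Where on the path am I? This is an early transition state.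

Back to my orbital note. Does charge cross? The calculation has a net charge of 0.02 e on partner A at the transition state and a net charge of -0.02 e on partner B at the transition state.

Now the energy. Barriers are counted from the separated molecules; unless something else is named they are given in electronic energy, in the gas phase, at B3LYP-D3(BJ)/def2-TZVP//B3LYP-D3(BJ)/def2-SVP. The climb comes out as a barrier in electronic energy above the separated molecules at B3LYP-D3(BJ)/def2-TZVP//B3LYP-D3(BJ)/def2-SVP in the gas phase that comes to -5.0 kcal/mol. Next I take the other reference and write down a barrier in electronic energy above the complex of the two partners at B3LYP-D3(BJ)/def2-TZVP//B3LYP-D3(BJ)/def2-SVP in the gas phase that comes to 2.9 kcal/mol. The separated molecules first bind to a complex that lies 7.9 kcal/mol below them; the saddle point lies above that complex and below the separated molecules: hence the minus sign. Where does the step end? The calculation closes it with a -56.9 kcal/mol reaction energy in electronic energy between the separate, relaxed molecules of the two sides at B3LYP-D3(BJ)/def2-TZVP//B3LYP-D3(BJ)/def2-SVP in the gas phase. For steps of this kind the more reliable ωB97M-V/def2-TZVP puts the reaction energy about 11 kcal/mol lower than B3LYP-D3(BJ)/def2-TZVP does, which would make it about -68 kcal/mol for this step.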